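Which bonds have to be made and broken in this step, `OC/[CH:1]=[NH+:6]/[O-:2].C#[CH:3]>>C#[C:3][O:2][NH:6][CH2:1]CO`? Read the labels with me. C1-H3 forms and O2-C3 forms, so you have two new bonds, and C3-H3 breaks. H3 leaves the terminal carbon C3 and ends up on C1, and C3 ends up bound to the oxygen O2. C1-N6 drops to a single bond. What about the formal charges? On the left, N6 carries a positive charge and O2 a negative one; on the right, both atoms are neutral.

Where do you find the saddle point? The calculation locates it at B3LYP-D3(BJ)/def2-SVP, and there the reacting atoms C1, H3, C3, O2 and N6 form a ring of five atoms. The minima on both sides were optimised at that same level, and every other level you meet here is a single point on those geometries. Two questions are open now. How high is the barrier at the geometry's own level? And what does each of the other levels give for this one saddle point?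

Barriers are counted from the separated molecules; unless something else is named they are given in electronic energy, in the gas phase, at B3LYP-D3(BJ)/def2-SVP. For this step you get a 35.4 kcal/mol barrier in electronic energy above the separated molecules at B3LYP-D3(BJ)/def2-SVP in the gas phase. Now stay on those geometries and take the next level on your list: on them you get a 38.7 kcal/mol barrier in electronic energy above the separated molecules at B3LYP/def2-SVP//B3LYP-D3(BJ)/def2-SVP in the gas phase. The remaining level has another functional and another basis set. On the same geometries it yields a 44.9 kcal/mol barrier in electronic energy above the separated molecules at M06-2X/def2-TZVP//B3LYP-D3(BJ)/def2-SVP in the gas phase.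

How far does each number lie from the geometry's own level? Take them in the same order. In electronic energy in the gas phase, the change from B3LYP-D3(BJ)/def2-SVP to B3LYP/def2-SVP//B3LYP-D3(BJ)/def2-SVP raises the barrier, counted from the separated molecules, by 3.3 kcal/mol. And the remaining level? In electronic energy in the gas phase, the change from B3LYP-D3(BJ)/def2-SVP to M06-2X/def2-TZVP//B3LYP-D3(BJ)/def2-SVP raises the barrier, counted from the separated molecules, by 9.5 kcal/mol.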